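What does the step `[CH:3]#[N+:4][O-:8].C[C:6](c1ncco1)=[S:2]>>C[C@@:6]1(c2ncco2)[O:8][N:4]=[CH:3][S:2]1` do at its reacting atoms, and where does it stand in its class? In the thioketone `C[C:6](=[S:2])c1ncco1`, C6 carries a methyl group and an oxazole ring, joined through the ring carbon that lies between the ring nitrogen and the ring oxygen, and S2 is doubly bonded to C6. In the other molecule, `[CH:3]#[N+:4][O-:8]`, C3 carries one hydrogen and is triply bonded to N4, which bears a formal positive charge, and O8 on N4 bears a formal negative charge. The step drawn here, read from left to right, is a 1,3-dipolar cycloaddition of a nitrile oxide to a thiocarbonyl group. The product side holds one molecule, `C[C@@:6]1(c2ncco2)[O:8][N:4]=[CH:3][S:2]1`, with a five-membered ring made up of C6, O8, N4, C3 and S2. Two bonds are new: C3-S2 joins the nitrile oxide carbon to the sulfur, and O8-C6 joins the nitrile oxide oxygen to the thiocarbonyl carbon. S2-C6 drops to a single bond, and C3-N4 drops to a double bond. The product carries no formal charges on N4 and O8. C6 bears four different substituents on the product side and is drawn with one defined configuration.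

Electronic energies in the gas phase are used throughout; both levels are run on one set of geometries, from B3LYP-D3(BJ)/def2-SVP; a reaction energy is the difference between the separate, relaxed molecules of the two sides. The reaction energy of this step is -35.1 kcal/mol at B3LYP-D3(BJ)/def2-SVP, -33.0 kcal/mol at B3LYP-D3(BJ)/def2-TZVP: a shift of +2.1 kcal/mol. Within the class, over 71 counted steps, the median shift is +2.3 kcal/mol and eight of ten fall between +1.0 kcal/mol and +3.2 kcal/mol; among those counted, this step lies inside that span. On a further step of the class, its reaction energy at B3LYP-D3(BJ)/def2-SVP plus 2.3 kcal/mol stands for the one at B3LYP-D3(BJ)/def2-TZVP; the margin is 1.3 kcal/mol (how far the span above reaches from its median); such a margin covers the move from one level to the other and says nothing of the error left at the second. Worked on this step, -35.1 kcal/mol plus 2.3 kcal/mol makes -32.8 kcal/mol; at B3LYP-D3(BJ)/def2-TZVP the calculation gives -33.0 kcal/mol; 0.2 kcal/mol apart, inside the margin. B3LYP-D3(BJ)/def2-TZVP puts this step's reaction energy too high: on the same geometries ωB97M-V/def2-TZVP gives -43.5 kcal/mol.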